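Student: Which bonds change when this ring gives off dihydrogen, and what barrier belongs to the step?

Tutor: Start from the groups around the reacting atoms in the step as drawn: `c1coc(N2[CH2:8][CH:4]=[CH:2][CH2:7]2)c1>>c1coc(-n2[cH:8][cH:4][cH:2][cH:7]2)c1.[H][H]`. The step drawn here, read from left to right, is a loss of dihydrogen from a five-membered ring (a 1,4-elimination across the ring).

The reactant is a dihydropyrrole whose ring nitrogen carries a furan ring, joined through the furan carbon next to the furan oxygen. That nitrogen stands next to both reacting end carbons, C8 and C7. Each of these two is a methylene carbon: C8 bears H8 and a second hydrogen, and C7 bears H7 and a second hydrogen. Apart from the nitrogen, C8 is bonded to C4 and C7 to C2. C4 and C2 are joined by the ring's one double bond, and each of them bears one hydrogen. The four ring carbons carry no substituent; the furan is the one group on the ring, and it stands on the nitrogen, the atom between C8 and C7.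

Now the changes. Two bonds break: H8-C8 and C7-H7. One new bond forms between the two hydrogens, H8-H7, and this gives the second product, a molecule of dihydrogen. Within the ring, C8-C4 rises to a double bond, C2-C7 rises to a double bond, and C4-C2 drops to a single bond. The ring that results is a pyrrole, with C8 and C7 each bearing one hydrogen, and the furan ring stays as drawn on the same nitrogen.

Electronic energies in the gas phase, barriers from the reactant at its lowest located minimum; both levels on geometries from B3LYP-D3(BJ)/def2-SVP.

This step's barrier reads 54.6 kcal/mol at B3LYP/def2-SVP and 52.8 kcal/mol at B3LYP-D3(BJ)/def2-SVP, a move by -1.8 kcal/mol.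

For that change the class's median is -1.5 kcal/mol over 149 steps computed alike; eight of ten lie between -2.1 kcal/mol and -0.9 kcal/mol; this step lies inside that span.

The barrier at B3LYP/def2-SVP with the class's median added came within 0.6 kcal/mol of the barrier at B3LYP-D3(BJ)/def2-SVP in eight of ten or more of these steps: allow for as much on a next step of the class.

Tried on this step: 53.1 kcal/mol expected, 52.8 kcal/mol found at B3LYP-D3(BJ)/def2-SVP: off by 0.3 kcal/mol, inside the allowance.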